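I start with what is drawn. One partner is `[CH2:8]=[O:4]`, a carbonyl group with only hydrogens on C8. The other is `CO/[C:6](C)=[O+:9]/[O-:2]`. Its C6 carries a methoxy group and a methyl group, and is joined to O9, which bears the positive formal charge. O9 is joined to O2, which bears the negative one. The product is `CO[C@:6]1(C)[O:4][CH2:8][O:2][O:9]1`, a five-membered ring. I commit to the bonds: C6-O4 forms and O2-C8 forms. C6-O9 drops to a single bond, and O4-C8 drops to a single bond.

Now the height, by eye alone. The forecaster reasoned that the methoxy group feeds its lone pair into C6 and steadies the charged partner. It thought that this would make the climb somewhat harder than for an unsubstituted partner. The forecaster judged the small carbonyl partner to be very reactive, and it expected O2 to attack C8 while O4 closes onto C6. A low positive climb was what one would expect. The forecaster argued that two pi bonds are traded for two sigma bonds, so the step should release much energy.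

I need a convention here: unless something else is named, an energy here is an electronic energy at ωB97M-V/def2-TZVP on geometries from B3LYP-D3(BJ)/def2-SVP in the gas phase, and a barrier is counted from the separated molecules. For this saddle point I get a -11.5 kcal/mol barrier in electronic energy above the separated molecules at ωB97M-V/def2-TZVP//B3LYP-D3(BJ)/def2-SVP in the gas phase. On the height, the blind forecast of 4.0 kcal/mol for the barrier in electronic energy above the separated molecules at ωB97M-V/def2-TZVP//B3LYP-D3(BJ)/def2-SVP in the gas phase lies 15.5 kcal/mol over the calculated value. The blind forecast of -45.0 kcal/mol for the reaction energy in electronic energy between the separate, relaxed molecules of the two sides at ωB97M-V/def2-TZVP//B3LYP-D3(BJ)/def2-SVP in the gas phase lies 5.5 kcal/mol over the calculated value.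

Next, the kind of energy, one at a time. With vibrations at rest counted in, going from electronic energy to electronic energy with zero-point energy at B3LYP-D3(BJ)/def2-SVP in the gas phase raises the barrier, counted from the separated molecules, by 2.7 kcal/mol. The enthalpy of activation is the enthalpy of the saddle point minus that of the starting molecules, thermal energy included. In that kind the saddle point has a -9.9 kcal/mol barrier in enthalpy above the separated molecules at ωB97M-V/def2-TZVP//B3LYP-D3(BJ)/def2-SVP in the gas phase. Then comes a 2.3 kcal/mol barrier in free energy (harmonic, 1 atm) above the separated molecules at ωB97M-V/def2-TZVP//B3LYP-D3(BJ)/def2-SVP in the gas phase. Treating the low modes differently leaves a 2.5 kcal/mol barrier in free energy (low modes after Grimme, 1 atm) above the separated molecules at ωB97M-V/def2-TZVP//B3LYP-D3(BJ)/def2-SVP in the gas phase. With the other standard state I arrive at a 0.6 kcal/mol barrier in free energy (low modes after Grimme, 1 M) above the separated molecules at ωB97M-V/def2-TZVP//B3LYP-D3(BJ)/def2-SVP in the gas phase.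

Now the same geometries, other levels: with the saddle point and the minima on both sides kept as optimised at B3LYP-D3(BJ)/def2-SVP, the barrier in electronic energy above the separated molecules in the gas phase comes to -15.8 kcal/mol at B3LYP-D3(BJ)/def2-SVP, -10.6 kcal/mol at B3LYP-D3(BJ)/def2-TZVP, -11.0 kcal/mol at M06-2X/def2-TZVP, -11.8 kcal/mol at PBE0-D3(BJ)/def2-TZVP and -11.5 kcal/mol at ωB97M-V/def2-TZVP. Solvent models come at the end. In toluene, going from the gas phase to a conductor-like polarizable continuum model of toluene at B3LYP-D3(BJ)/def2-SVP, in electronic energy, raises the barrier, counted from the separated molecules, by 3.5 kcal/mol. And for acetonitrile, going from the gas phase to a conductor-like polarizable continuum model of acetonitrile at B3LYP-D3(BJ)/def2-SVP, in electronic energy, raises the barrier, counted from the separated molecules, by 6.5 kcal/mol.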